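`CC(C)(C)/[CH:6]=[CH:7]/[CH2:9][N+:3](C)(C)[O-:2]>>CC(C)(C)[C@H:6]([CH:7]=[CH2:9])[O:2][N:3](C)C`

`C[N+:3](C)([O-:2])[CH2:9]/[CH:7]=[CH:6]/c1ccc(C#N)cc1>>C[N:3](C)[O:2][C@@H:6](c1ccc(C#N)cc1)[CH:7]=[CH2:9]`

As drawn, from left to right, either reaction is a [2,3]-Meisenheimer rearrangement of an allylic amine oxide.

The single change between the two structures lies on C6, which carries a tert-butyl group in the tert-butyl member and a 4-cyanophenyl group in the 4-cyanophenyl member. Each reactant is an amine oxide: N3 bears two methyl groups, C9 and O2, with a formal positive charge on N3 and a formal negative charge on O2. C9 is a methylene carbon bonded to C7, and C7 is joined to C6 by a trans double bond. In both reactions C6-O2 forms and C9-N3 breaks, while C6-C7 drops to a single bond and C7-C9 rises to a double bond. The changed group stands on C6 itself, an atom that gains a bond in the reaction. In the tert-butyl member, the atom attached to C6 is a quaternary carbon bearing three methyl groups. In the 4-cyanophenyl member, it is a carbon of a benzene ring, and the cyano group sits further off, on the ring carbon opposite that attachment point. Each product is drawn without formal charges: O2 links the dimethylamino nitrogen N3 to C6, and C6 carries a hydrogen, the changed group and a vinyl group made up of C7 and C9.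

Two barriers that lie 1.0 kcal/mol or less apart count as too close to call; the two barriers have the same kind of zero: the reactant at its lowest located minimum; the geometries come from B3LYP-D3(BJ)/def2-SVP for both levels; electronic energy and the gas phase apply to every barrier here.

At B3LYP-D3(BJ)/def2-SVP, the tert-butyl member has a barrier of 9.6 kcal/mol and the 4-cyanophenyl member one of 9.7 kcal/mol, a gap of 0.1 kcal/mol: too close to call.

For the tert-butyl member the barrier at ωB97M-V/def2-TZVP is 20.6 kcal/mol, for the 4-cyanophenyl member it is 21.9 kcal/mol: the tert-butyl member has the lower barrier, by 1.3 kcal/mol.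

Between B3LYP-D3(BJ)/def2-SVP and ωB97M-V/def2-TZVP the two barriers move by +11.0 kcal/mol (the tert-butyl member) and +12.2 kcal/mol (the 4-cyanophenyl member); the gap, the 4-cyanophenyl member's barrier less the tert-butyl member's, goes from +0.1 kcal/mol to +1.3 kcal/mol: a move of 1.2 kcal/mol.

For the 40 pairs counted in this class, which 31 reactions make up, a barrier's move has a median size of 11.2 kcal/mol, a gap's move one of 0.8 kcal/mol, and eight of ten gaps move by no more than 1.5 kcal/mol; the order that is called at B3LYP-D3(BJ)/def2-SVP, in 19 pairs, stands at ωB97M-V/def2-TZVP in 17, is turned round in none and is too close to call in 2; the count takes in this pair too.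

With a further pair of the class in view, carry the gap over from B3LYP-D3(BJ)/def2-SVP to ωB97M-V/def2-TZVP unchanged and allow 1.5 kcal/mol, which covers eight cases of ten; a barrier by itself moves by 11.2 kcal/mol in the median, at least twice as far as a gap (0.8 kcal/mol); the 1.5 kcal/mol comes from the spread of the gaps' moves and says nothing of the error of either level.

This pair's gap moves by 1.2 kcal/mol, within the allowance of 1.5 kcal/mol; too close to call at B3LYP-D3(BJ)/def2-SVP, the pair's order is called at ωB97M-V/def2-TZVP: the tert-butyl member has the lower barrier.

How often such an estimate holds was counted on some computed cases of the class; for further cases it may hold less often.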